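Look at the board with me, and begin with the two drawings, because everything you need for the questions is in them. The propyl member is `C[C:2]1=[CH:8]CC[CH:7]=[CH:4]1.CCC[CH:9]=[O:1]>>CCC[C@H:9]1[C@@H:7]2CC[C@@H:8]([C:2](C)=[CH:4]2)[O:1]1`, and the difluoromethyl member is `C[C:2]1=[CH:8]CC[CH:7]=[CH:4]1.FC(F)[CH:9]=[O:1]>>C[C:2]1=[CH:4][C@@H:7]2CC[C@H:8]1[O:1][C@@H:9]2C(F)F`. What do the two share? Both start from the same diene, `C[C:2]1=[CH:8]CC[CH:7]=[CH:4]1`, a six-membered ring with C2-C8 and C7-C4 as its double bonds and a methyl group on C2, next to C8. What is different? Only the group on C9, the carbon of the aldehyde: a propyl group in one member, a difluoromethyl group in the other.

Where does that group sit relative to the reacting atoms? Directly on one of them, as C9 gains a bond in this step. Read the bonds off the drawing. Two bonds form, C7-C9 and C8-O1. C9-O1, C2-C8 and C7-C4 each drop to a single bond, and C4-C2 rises to a double bond.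

This leaves you with three open questions. What does the swap on C9 do to the barrier? Does the transition state change at C9 alone, or at the other reacting atoms as well? And where does each member end up?

Take the barrier, and fix the terms for it: unless something else is named, an energy here is an electronic energy at ωB97M-V/def2-TZVP on geometries from B3LYP-D3(BJ)/def2-SVP in the gas phase and a barrier is counted from the separated molecules. In the calculation on this pair, from the difluoromethyl member to the propyl member the barrier in electronic energy above the separated molecules at ωB97M-V/def2-TZVP//B3LYP-D3(BJ)/def2-SVP in the gas phase goes up by 8.2 kcal/mol, from 17.5 kcal/mol to 25.7 kcal/mol.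

Now turn to the transition states, and one more convention: by bond order is meant the Wiberg bond order in the IAO basis, by charge the IAO charge, at B3LYP-D3(BJ)/def2-SVP. Begin at the atom that carries the group. What charge does C9 hold at the saddle point? The computed structures answer directly: the charge on C9 at the transition state of the propyl member, 0.16 e, is more positive than that at the transition state of the difluoromethyl member, 0.12 e.

Then come the two new bonds, C7-C9 at the carbon that carries the group, then C8-O1 at the oxygen. How far has each bond come in the propyl member, and how far in the difluoromethyl member? How evenly do they change, and what do C7, C8 and O1 carry? For these, the two members are about the same in the mean share of their change in bond order that the two forming bonds have made, the charge on C7, the charge on C8, the charge on O1 and the synchronicity, all at the transition state.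

Now the end of the step. In each product O1 links C8 to C9, and C9 is joined to C7, so a new ring has closed. What does the closure amount to in energy? For the two products, the reaction energy in electronic energy between the separate, relaxed molecules of the two sides at ωB97M-V/def2-TZVP//B3LYP-D3(BJ)/def2-SVP in the gas phase for the difluoromethyl member, -29.0 kcal/mol, is lower than that for the propyl member, -20.6 kcal/mol.

And what do you see for the barriers when you stay with the method that gave the geometries? There, the barrier in electronic energy above the separated molecules at B3LYP-D3(BJ)/def2-SVP in the gas phase for the propyl member, 20.2 kcal/mol, is higher than that for the difluoromethyl member, 11.1 kcal/mol.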